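Which bonds have to be made and which broken when the two molecules of `C[c:3]1[cH:7][cH:9]c(=O)o[cH:4]1.c1ccc([C:1]#[CH:8])nc1>>C[C:3]1=[CH:7][C@H:9]2C(=O)O[C@@H:4]1[CH:8]=[C:1]2c1ccccn1` become one, and what stands at the reacting atoms? The step drawn here, read from left to right, is a Diels-Alder reaction of a 2-pyrone with an alkyne.

Two bonds have to be made: C9-C1 and C4-C8. Neither molecule loses an atom, and no pair of atoms bonded on the left comes apart on the right; what is gone are multiple bonds. On the left stands the pyrone, a six-membered ring with one ring oxygen, a carbonyl group beside that oxygen and a methyl group on C3. C9 is the ring carbon attached to the carbonyl carbon, C4 the ring carbon attached to the ring oxygen, and each carries one hydrogen. The partner is a terminal alkyne: C8 carries a hydrogen, and C1 carries a pyridine ring, joined through the carbon next to the pyridine nitrogen. In the pyrone drawn with C9-C7 and C3-C4 as double bonds, each drops to a single bond, and C7-C3 rises to a double bond. C1-C8, triple in the alkyne, stands as a double bond in the product. That product is one bridged bicycle with C9 and C4 as bridgeheads, tied by three bridges of two atoms each: C7 and C3, the carbonyl carbon and the ring oxygen, C1 and C8. C9 and C4 are drawn as stereocentres, each with a defined configuration.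

A single level serves throughout, B3LYP-D3(BJ)/def2-SVP in the gas phase, for geometries and harmonic frequencies too; throughout this class two molecules become one; each reaction energy is the difference between the separate, relaxed molecules of the two sides: what the product side has, less what the reactant side has; 298.15 K, every species an ideal gas at 1 atm. In electronic energy the reaction energy is -42.7 kcal/mol, in free energy -24.6 kcal/mol: this step's correction comes to +18.1 kcal/mol. The entropy term alone comes to +14.9 kcal/mol: the product is one molecule where two moved and turned freely, and that motion is now vibration; the rest of the correction, +3.2 kcal/mol, is zero-point energy and thermal enthalpy. Over all 22,021 computed steps in which two molecules become one, whatever their class, none larger than 28 non-hydrogen atoms, the correction has a median of +18.1 kcal/mol, and four in five lie between +16.1 kcal/mol and +19.7 kcal/mol; for a similar step of a class not counted here: add 18.1 kcal/mol to its electronic reaction energy; margin 2.0 kcal/mol. That margin comes from the classes counted, most of them cycloadditions, and does not hold for every class: many steps that join two molecules add only about 15 kcal/mol. For the 389 steps counted in this class alone the correction has a median of +18.1 kcal/mol and spans +16.6 kcal/mol to +18.9 kcal/mol in four cases of five; this step lies inside that range. The finer rule puts the reaction energy in free energy of a further step of the class at its electronic reaction energy plus 18.1 kcal/mol, margin 1.5 kcal/mol (how far that range reaches from its median); the two margins come from how far the corrections scatter; the error of the level itself is in neither. For this step the coarser estimate, -24.6 kcal/mol, meets the computed value to the tenth. The class's rule on this step: -42.7 kcal/mol plus 18.1 kcal/mol gives -24.6 kcal/mol, which is the computed value to the tenth; here the two rules come equally near.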